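What has to happen in `C/[CH:4]=[C:5](/C)N.C[CH2:7][CH:2]=O>>C[CH:4]([C:5](C)(N)[CH:2]=O)[CH2:7]C`, and what allowance goes with the barrier of this step?

Two bonds have to be made, C7-C4 and C2-C5, and one has to be broken, C7-C2. Its class: steps of two public data sets, computed anew, in which bonds between the same elements form, break and change their order in the same pattern.

Take the two molecules in turn. The first, `C/[CH:4]=[C:5](/C)N`, is an enamine: C4 and C5 are joined by a double bond, C4 bears one hydrogen and a methyl group, and C5 bears a methyl group and an amino group. The second, `C[CH2:7][CH:2]=O`, is propanal: C2 is the aldehyde carbon, with its hydrogen and its double bond to oxygen, and C7 is the methylene carbon beside it, which carries the terminal methyl group.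

Each molecule brings one bond that changes: the double bond C5-C4 in the enamine and the single bond C7-C2 in the aldehyde. The drawn structures hold the same atoms on both sides, so this is an addition of one molecule to the other, with no atom lost. No hydrogen changes its carbon as drawn, and the carbon-oxygen double bond and the amino group appear on both sides. C7-C2 breaks, its two ends part, C7 bonds to C4 and C2 bonds to C5, and C5-C4 drops to a single bond. At the saddle point, the reacting atoms C7, C2, C5 and C4 form a ring of four atoms.

The product, `C[CH2:7][CH:4](C)[C:5](C)(N)[CH:2]=O`, has two new carbon-carbon bonds: C5 now bears a methyl group, the amino group and the formyl group, and C4 bears a hydrogen, a methyl group and the ethyl group attached through C7.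

Gas phase, electronic energies, barriers from the separated molecules; the geometries come from B3LYP-D3(BJ)/def2-SVP. This step's barrier is 71.6 kcal/mol at B3LYP/def2-SVP and 63.4 kcal/mol at B3LYP-D3(BJ)/def2-SVP: it moves by -8.2 kcal/mol. Eight of ten of the 189 steps of its class computed alike show a move between -8.6 kcal/mol and -5.6 kcal/mol, with a median of -7.1 kcal/mol: this step lies inside that span. The barrier at B3LYP/def2-SVP with the class's median added came within 1.5 kcal/mol of the barrier at B3LYP-D3(BJ)/def2-SVP in eight of ten or more of these steps: allow for as much on a next step of the class. For this step the sum is 64.5 kcal/mol and the barrier at B3LYP-D3(BJ)/def2-SVP 63.4 kcal/mol: 1.1 kcal/mol apart, within the allowance; without the median added the miss is 8.2 kcal/mol; this step is itself among the 189 steps counted.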